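`C[Si](C)(C)[C:8]([CH2:9][CH2:5][CH:1]=[CH2:2])=[CH2:6]`

Notes to self, starting with the groups at the reacting atoms: a trimethylsilyl group sits on C8, and the other reacting carbons carry only hydrogens beside their chain bonds. The step as drawn: `C[Si](C)(C)[C:8]([CH2:9][CH2:5][CH:1]=[CH2:2])=[CH2:6]>>C[Si](C)(C)[C:8](=[CH2:9])[CH2:6][CH2:2][CH:1]=[CH2:5]`. As drawn, from left to right, this step is a Cope rearrangement. The reactant is an open chain of six carbons, in the order C6, C8, C9, C5, C1, C2, with a double bond at each end. C8 is the internal carbon of one double bond: it holds the silicon, and C6 is the methylene end of that double bond. C1 is the internal carbon of the other double bond, with a single hydrogen, and C2 is its methylene end. Between the two double bonds lie the methylene groups C9 and C5, joined by the single bond C5-C9. The silicon carries three methyl groups and is tied to the chain through C8 alone, and that carbon-silicon bond stands on both sides of the arrow. One bond forms and one breaks: C2-C6 forms between the two methylene ends, and C5-C9 breaks in the same step. C1-C5 rises to a double bond, and so does C9-C8, while C2-C1 and C8-C6 each drop to a single bond. At the saddle point the six reacting atoms form a ring, a boat. New in the product: C6 and C2 are now the two linked methylene groups in the middle of the chain, C9 is the methylene end on C8, and C5 is the methylene end on C1. With the labels taken away, both sides are the same structure. Gas phase, electronic energies, barriers from the reactant at its lowest located minimum; the geometries come from B3LYP-D3(BJ)/def2-SVP. The barrier of this step: 39.4 kcal/mol at B3LYP-D3(BJ)/def2-SVP; 38.7 kcal/mol at B3LYP-D3(BJ)/def2-TZVP; the move, -0.7 kcal/mol. The 506 steps of its class computed alike show -0.3 kcal/mol in the median for that change, eight of ten between -1.0 kcal/mol and +0.7 kcal/mol: this step lies inside that span. Between B3LYP-D3(BJ)/def2-SVP and B3LYP-D3(BJ)/def2-TZVP the class's median move is small, -0.3 kcal/mol: on a next step of this class computed alike it is the allowance that counts: 1.0 kcal/mol around the barrier at B3LYP-D3(BJ)/def2-SVP with the median added, as in eight of ten or more of these steps. On this step itself 39.4 kcal/mol with the median added gives 39.1 kcal/mol, 0.4 kcal/mol from the 38.7 kcal/mol at B3LYP-D3(BJ)/def2-TZVP: within that allowance.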